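The forecaster could see the structures, the bonds that change, the level and the medium. It could see no energy, no length and no bond order from the calculation. The step as drawn is `COC(=O)[C:5]1=[C:6](C(=O)OC)[C:8](=[O:2])[C:9](=[O:4])[O:1]1>>COC(=O)[C:5]([C:6](C(=O)OC)=[C:8]=[O:2])=[O:1].[C-:9]#[O+:4]`.

The step drawn here, read from left to right, is a loss of carbon monoxide from a furan-2,3-dione to an alpha-oxoketene.

What do the structures show? The reactant is a five-membered ring of O1, C5, C6, C8 and C9. C9 carries O4 and C8 carries O2, both as carbonyl oxygens. C5 and C6 share the ring double bond, and each carries an ester group. O1-C9 and C9-C8 break, and C9 leaves with O4 as carbon monoxide. The open chain that stays behind is `COC(=O)[C:5](=[O:1])[C:6](=[C:8]=[O:2])C(=O)OC`. In it O1-C5 rises to a double bond, C6-C5 drops to a single bond and C8-C6 rises to a double bond, with O2 at the ketene end, while in the carbon monoxide C9-O4 rises to a triple bond.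

What would a reader of these structures alone look for? The forecaster expected the barrier to be paid almost entirely by bond breaking, since no new bond would form. It reasoned that the two ester groups should support the growing ketene and the new carbonyl on C5. The forecaster argued that the release of a stable small molecule should place the transition state midway. Both breaking bonds would then be stretched and still unsevered. The forecaster reasoned that the lone pair of O1 could begin the double bond to C5 while C9 still leaned on C8. That should leave O1-C9 near its guessed distance and C9-C8 the shorter of the two.

How high is the climb? Barriers are counted from the reactant at its lowest located minimum; unless something else is named they are given in electronic energy, in the gas phase, at B3LYP-D3(BJ)/def2-TZVP//B3LYP-D3(BJ)/def2-SVP. The barrier in electronic energy above the reactant at its lowest located minimum in the gas phase, always with the saddle point and the minima on both sides as optimised at B3LYP-D3(BJ)/def2-SVP, comes to 22.8 kcal/mol at B3LYP-D3(BJ)/def2-SVP, 21.5 kcal/mol at B3LYP-D3(BJ)/6-31G(d), 28.0 kcal/mol at ωB97X-D/def2-SVP, 25.0 kcal/mol at ωB97X-D/def2-TZVP and 19.5 kcal/mol at B3LYP-D3(BJ)/def2-TZVP. The blind forecast of 31.0 kcal/mol for the barrier in electronic energy above the reactant at its lowest located minimum at B3LYP-D3(BJ)/def2-TZVP//B3LYP-D3(BJ)/def2-SVP in the gas phase came out 11.5 kcal/mol too high.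

What does a surrounding medium do to this barrier? Taking toluene, going from the gas phase to the SMD (solvation model based on density) continuum model of toluene at B3LYP-D3(BJ)/def2-SVP, in electronic energy, raises the barrier, counted from the reactant at its lowest located minimum, by 2.2 kcal/mol. With acetonitrile, going from the gas phase to the SMD (solvation model based on density) continuum model of acetonitrile at B3LYP-D3(BJ)/def2-SVP, in electronic energy, raises the barrier, counted from the reactant at its lowest located minimum, by 3.3 kcal/mol.

Where does the path end? The far side of the step carries a reaction energy in electronic energy between the separate, relaxed molecules of the two sides at B3LYP-D3(BJ)/def2-TZVP//B3LYP-D3(BJ)/def2-SVP in the gas phase that comes to 7.1 kcal/mol.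

What does the saddle point look like? The bond orders are of Wiberg's kind, in the IAO basis and the charges are IAO charges, at B3LYP-D3(BJ)/def2-SVP. The calculation locates it with a single imaginary frequency of 251i cm-1.

How long is O1-C9 there? The optimised structure takes this bond from O1-C9 at 1.41 Å at the reactant end of the path to O1-C9 at 2.08 Å at the transition state. The forecast of 2.05 Å for O1-C9 came out 0.03 Å too short, which counts as a hit.

And C9-C8? The same path carries it from C9-C8 at 1.56 Å at the reactant end of the path to C9-C8 at 2.07 Å at the transition state. The forecast of 1.85 Å for C9-C8 came out 0.22 Å too short.

How far have the bonds come in electronic terms? The saddle point shows an O1-C9 bond order of 0.24 and a C9-C8 bond order of 0.37. The neighbouring bonds in the same structure show an O1-C5 bond order of 1.64, a C8-O2 bond order of 2.00 and a C9-O4 bond order of 2.41. C9 carries 0.47 e on C9 at the reactant end of the path and then 0.28 e on C9 at the transition state. Measured along the path, O1-C9 has made 76% of its change in bond order, and C9-C8 has made 57% of its change in bond order. On average the two breaking bonds stand at 67% of their change in bond order. The blind forecast that the transition state would be central does not hold: the saddle point is late.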